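`C[C:4]1=[CH:7][C@@H:1](C2OCCO2)[O:6]1>>C[C:4](/[CH:7]=[CH:1]\C1OCCO1)=[O:6]`

`C[C:4]1=[CH:7][C@@H:1](F)[O:6]1>>C[C:4](/[CH:7]=[CH:1]\F)=[O:6]`

The pair shown is made of two reactions of a single class: from left to right as drawn, a four-electron ring opening of a 2H-oxete each time.

Same in both: the left-hand side is a four-membered ring of one oxygen and three carbons, with a methyl group on one ring carbon, and the right-hand side is an open chain. Read round the ring as drawn, the atoms are C1, C7, C4 and O6, with the methyl group on C4 and C4-C7 drawn double. On the right-hand side, C4 is a ketone carbon and C7 and C1 are the two ends of a carbon-carbon double bond. In both reactions, O6-C1 breaks, so the ring is lost. O6-C4 rises to a double bond, C7-C1 rises to a double bond, and C4-C7 drops to a single bond. One group differs, and on both sides of each reaction it stands on C1, an atom whose bonds change. In the fluoro member that group is a fluorine atom, bonded straight to C1. In the 1,3-dioxolan-2-yl member it is a saturated ring with five atoms. That ring is joined to C1 through its carbon between the two ring oxygens, and those oxygens stand two bonds from C1.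

At neither level is a structure relaxed again: reactants and products stand as optimised at B3LYP-D3(BJ)/def2-SVP; either member's reaction energy is a difference between the reactant and the product, each at its lowest located minimum: right-hand side less left-hand side; lower means further towards the negative; at 1.0 kcal/mol or less apart, two reaction energies are too close to call; gas phase and electronic energy are common to the four reaction energies.

At B3LYP/def2-SVP the reaction energy of the 1,3-dioxolan-2-yl member is -22.0 kcal/mol and that of the fluoro member -23.1 kcal/mol; the two differ by 1.1 kcal/mol, with the fluoro member the lower.

Taken at B3LYP-D3(BJ)/def2-SVP, the reaction energy is -24.2 kcal/mol in the 1,3-dioxolan-2-yl member's case and -23.9 kcal/mol in the fluoro member's: too close to call, the difference being 0.3 kcal/mol.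

The difference, the fluoro member's reaction energy less the 1,3-dioxolan-2-yl member's, is what a formal exchange would cost or give: the fluoro member's reaction forwards together with the 1,3-dioxolan-2-yl member's backwards.

The shifts from B3LYP/def2-SVP to B3LYP-D3(BJ)/def2-SVP are -2.2 kcal/mol (the 1,3-dioxolan-2-yl member) and -0.8 kcal/mol (the fluoro member); the difference between the two changes by 1.4 kcal/mol, from -1.1 kcal/mol to +0.3 kcal/mol.

For 368 pairs from 264 reactions of the class, signs aside, the median is 0.6 kcal/mol for a reaction energy's shift and 0.3 kcal/mol for a difference's change, and 0.6 kcal/mol bounds the change in eight pairs out of ten; a lower member can be named at B3LYP/def2-SVP in 310 pairs: at B3LYP-D3(BJ)/def2-SVP the same member is lower in 297, the other in none, and the call is too close in 13; that count includes this pair.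

Given a further pair from this class, no correction is applied: the difference at B3LYP/def2-SVP is taken over at B3LYP-D3(BJ)/def2-SVP, and eight times out of ten that misses by 0.6 kcal/mol or less; in 297 of the 310 ranked pairs the lower member stays the same; single reaction energies are shifted at least twice as much, 0.6 kcal/mol against 0.3 kcal/mol in the median; whether either level is right in itself, these counts do not say.

Held against that rule, this pair's difference changes by 1.4 kcal/mol, outside the rule's 0.6 kcal/mol; the fluoro member lies lower at B3LYP/def2-SVP, while at B3LYP-D3(BJ)/def2-SVP no lower member can be named.

How often such an estimate holds was counted on some computed cases of the class; for further cases it may hold less often.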